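In `C[N+:9](C)([O-:7])[CH2:5][CH2:8]C(F)(F)C(F)(F)F>>C[N:9](C)[OH:7].FC(F)(F)C(F)(F)[CH:8]=[CH2:5]`, the nitrogen N9 carries two methyl groups, the oxygen O7 and the methylene carbon C5, with a formal positive charge on N9 and a formal negative charge on O7. C5 is joined to C8, a second methylene carbon, and C8 carries H8, one further hydrogen and a pentafluoroethyl group. The step drawn here, read from left to right, is a Cope elimination. The starting material is an amine oxide, neutral overall, with its two opposite formal charges on directly bonded atoms. H8 passes from C8 to O7: the H8-C8 bond breaks and the H8-O7 bond forms. The C5-N9 bond breaks as well, which parts the carbon chain from the nitrogen. The C8-C5 bond rises to a double bond. One product is dimethylhydroxylamine, `C[N:9](C)[OH:7]`, in which N9 bears the two methyl groups and O7, and O7 bears the former H8. The other is the alkene `[CH2:5]=[CH:8]C(F)(F)C(F)(F)F`, with C5 as a methylene end and C8 carrying one hydrogen and the pentafluoroethyl group. Neither product carries a formal charge. A barrier is counted from the reactant at its lowest located minimum; nothing was optimised in a solvent model: the gas-phase geometries are kept, and the energy in such a model is computed on them as they are; the barriers told here are electronic energies, all at B3LYP-D3(BJ)/def2-SVP. This step's barrier stands at 17.6 kcal/mol in a conductor-like polarizable continuum model of acetonitrile and at 16.1 kcal/mol in the SMD (solvation model based on density) continuum model of acetonitrile; the shift with the change of model is -1.5 kcal/mol. Taking the 64 counted steps of the class together, this change of model moves the barrier by -1.2 kcal/mol in the median; -1.6 kcal/mol to -0.8 kcal/mol covers eight of ten steps; this step belongs to those counted and lies within that span. As for a further step of this class, the estimate of the barrier in the SMD model of acetonitrile is the value in the conductor-like model of acetonitrile less 1.2 kcal/mol, in most cases within 0.4 kcal/mol (so far does the span reach from its median); the margin takes up the spread of the shift: how near a continuum model comes to a real solvent is another matter. On the present step 17.6 kcal/mol less 1.2 kcal/mol comes out at 16.4 kcal/mol; in the SMD model of acetonitrile the calculation finds 16.1 kcal/mol, a distance of 0.3 kcal/mol, inside the margin; the barrier in the conductor-like model of acetonitrile, left as it is, lies 1.5 kcal/mol from the value computed in the SMD model of acetonitrile.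

How often such an estimate holds was counted on some computed cases of the class; for further cases it may hold less often.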